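What do the drawn structures say before any energy is asked for? The diene `CC[C:4]1=[CH:9][CH:3]=[CH:5]C1` is a five-membered carbocycle. C4 carries an ethyl group and is joined to the ring methylene; C5, at the other end of the diene, carries a hydrogen and is joined to that same methylene. Between them stand C9 and C3. The partner `C[N:6]=[O:7]` is small: a methyl group on N6, and O7 doubly bonded to N6.

Which bonds must change to reach `CC[C@:4]12[CH:9]=[CH:3][C@H:5](C1)[N:6](C)[O:7]2`? C5-N6 forms and C4-O7 forms. C3-C9 rises to a double bond. C5-C3 drops to a single bond, C9-C4 drops to a single bond, and N6-O7 drops to a single bond. So the oxygen ends on the carbon with the ethyl group and the nitrogen on the carbon with the hydrogen. At the saddle point the reacting atoms form a ring of six atoms, and the approach is endo.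

How high does that saddle point lie, and how does the answer depend on the level that is asked? A convention has to be fixed before any number means anything: what follows is electronic energy at B3LYP-D3(BJ)/def2-SVP in the gas phase wherever nothing else is named, with each barrier counted from the separated molecules. The saddle point and the minima on both sides were optimised at B3LYP-D3(BJ)/def2-SVP; every other level is a single point on those geometries.

What does the geometry's own level say? The calculation finds a barrier of 2.3 kcal/mol in electronic energy above the separated molecules at B3LYP-D3(BJ)/def2-SVP in the gas phase. For the product side it yields a reaction energy in electronic energy between the separate, relaxed molecules of the two sides at B3LYP-D3(BJ)/def2-SVP in the gas phase that comes to -20.1 kcal/mol.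

What remains when the same functional name stands alone with the same basis set? The answer is a barrier of 8.7 kcal/mol in electronic energy above the separated molecules at B3LYP/def2-SVP//B3LYP-D3(BJ)/def2-SVP in the gas phase. As for the shift, set against B3LYP-D3(BJ)/def2-SVP, B3LYP/def2-SVP//B3LYP-D3(BJ)/def2-SVP raises the barrier, counted from the separated molecules, by 6.4 kcal/mol, both in electronic energy in the gas phase. The reaction as a whole then shows a reaction energy in electronic energy between the separate, relaxed molecules of the two sides at B3LYP/def2-SVP//B3LYP-D3(BJ)/def2-SVP in the gas phase that comes to -13.6 kcal/mol.

And with another functional name in that basis set? On the same geometries comes a barrier of 1.0 kcal/mol in electronic energy above the separated molecules at PBE0-D3(BJ)/def2-SVP//B3LYP-D3(BJ)/def2-SVP in the gas phase. In terms of the shift, set against B3LYP-D3(BJ)/def2-SVP, PBE0-D3(BJ)/def2-SVP//B3LYP-D3(BJ)/def2-SVP lowers the barrier, counted from the separated molecules, by 1.3 kcal/mol, both in electronic energy in the gas phase. Its companion is a reaction energy in electronic energy between the separate, relaxed molecules of the two sides at PBE0-D3(BJ)/def2-SVP//B3LYP-D3(BJ)/def2-SVP in the gas phase that comes to -26.9 kcal/mol.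

The next level differs in both parts of its name. It returns a barrier of 7.3 kcal/mol in electronic energy above the separated molecules at M06-2X/6-31G(d)//B3LYP-D3(BJ)/def2-SVP in the gas phase. Against the starting value, set against B3LYP-D3(BJ)/def2-SVP, M06-2X/6-31G(d)//B3LYP-D3(BJ)/def2-SVP raises the barrier, counted from the separated molecules, by 5.1 kcal/mol, both in electronic energy in the gas phase. Across the step comes a reaction energy in electronic energy between the separate, relaxed molecules of the two sides at M06-2X/6-31G(d)//B3LYP-D3(BJ)/def2-SVP in the gas phase that comes to -25.8 kcal/mol.

Two levels are left, and they share their first part. One of them has a barrier of 9.4 kcal/mol in electronic energy above the separated molecules at ωB97X-D/6-311+G(d,p)//B3LYP-D3(BJ)/def2-SVP in the gas phase. For this one, set against B3LYP-D3(BJ)/def2-SVP, ωB97X-D/6-311+G(d,p)//B3LYP-D3(BJ)/def2-SVP raises the barrier, counted from the separated molecules, by 7.1 kcal/mol, both in electronic energy in the gas phase. The other has a barrier of 11.4 kcal/mol in electronic energy above the separated molecules at ωB97X-D/def2-TZVP//B3LYP-D3(BJ)/def2-SVP in the gas phase. For that one, set against B3LYP-D3(BJ)/def2-SVP, ωB97X-D/def2-TZVP//B3LYP-D3(BJ)/def2-SVP raises the barrier, counted from the separated molecules, by 9.1 kcal/mol, both in electronic energy in the gas phase.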